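`COc1ccccc1[C+]([CH:2]=[CH2:1])[CH:9]=[CH2:6]>>COc1ccccc1C1=[CH:9][CH2:6][CH2:1][CH+:2]1`

`CC(C)(C)[C+]([CH:2]=[CH2:1])[CH:9]=[CH2:6]>>CC(C)(C)C1=[CH:9][CH2:6][CH2:1][CH+:2]1`

As drawn, from left to right, either reaction is a 4 pi electrocyclic ring closure of a pentadienyl cation.

What stays the same in the 2-methoxyphenyl member and the tert-butyl member is a chain of five carbons. At its centre stands a cationic carbon, unlabelled in the drawings and bonded to C2 and C9; C2 is double-bonded to the methylene end C1, and C9 to the methylene end C6. In the same step, for both members, C1-C6 forms between the two methylene ends, and no bond breaks. C1-C2 drops to a single bond, and C9-C6 drops to a single bond. As drawn, the product has a double bond between the central carbon and C9, and the positive charge stands on C2. Each product is a cation with a five-membered carbon ring.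

The one group that is changed is bonded to the central carbon. In the 2-methoxyphenyl member it is a benzene ring with a methoxy group on the ring carbon adjacent to the point of attachment. In the tert-butyl member it is a carbon bearing three methyl groups. The central carbon is next to C2 and C9, and two bonds from C1 and from C6. In each product the group stands on that same carbon, now a ring atom.

The zero of both barriers is the reactant at its lowest located minimum; two barriers that lie 1.0 kcal/mol or less apart count as too close to call; the geometries come from the gas phase for both media; electronic energy and the level B3LYP-D3(BJ)/def2-SVP apply to every barrier here. In the gas phase one finds a barrier of 14.2 kcal/mol for the 2-methoxyphenyl member and of 7.8 kcal/mol for the tert-butyl member; the tert-butyl member's is the lower by 6.4 kcal/mol. The 2-methoxyphenyl member's barrier stands at 10.7 kcal/mol and the tert-butyl member's at 5.7 kcal/mol in a conductor-like polarizable continuum model of acetonitrile; the tert-butyl member's is the lower by 5.0 kcal/mol. Set against the gas phase, the conductor-like model of acetonitrile moves the 2-methoxyphenyl member's barrier by -3.5 kcal/mol and the tert-butyl member's by -2.1 kcal/mol: the gap (the tert-butyl member's barrier less the 2-methoxyphenyl member's) goes from -6.4 kcal/mol to -5.0 kcal/mol and so moves by 1.4 kcal/mol. For the 44 pairs counted in this class, which 31 reactions make up, 2.4 kcal/mol is the median size of a barrier's move and 1.4 kcal/mol that of a gap's; eight of ten gaps move by 2.2 kcal/mol or less; among the 39 pairs with a called gap in the gas phase the order is the same in the conductor-like model of acetonitrile for 34, the other way round for none and too close to call for 5; this pair is among those counted. If a further pair of this class is in question, carry the gap over from the gas phase to the conductor-like model of acetonitrile unchanged and allow 2.2 kcal/mol, which covers eight cases of ten; a barrier by itself moves by 2.4 kcal/mol in the median, more than a gap (1.4 kcal/mol) but less than twice as far; none of these numbers says how accurate the continuum model is. For this pair the gap's move is 1.4 kcal/mol: within the 2.2 kcal/mol that covers eight cases of ten; the tert-butyl member has the lower barrier in the gas phase and in the conductor-like model of acetonitrile alike: the order holds.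

How often such an estimate holds was counted on some computed cases of the class; for further cases it may hold less often.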